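What does the step `Cl[C:8][CH2:7]C1CCC1>>Cl/[CH:8]=[CH:7]/C1CCC1` make and break at its named atoms, and what stands on each side of it?

H7-C8 has to be made and H7-C7 has to be broken. As drawn, from left to right, this step is a 1,2-shift of hydrogen in a singlet carbene. The reactant `Cl[C:8][CH2:7]C1CCC1` is chloro(cyclobutylmethyl)carbene. Its carbene carbon C8 is neutral and divalent, bonded to a chlorine atom and to C7, and it bears no hydrogen. C7 is a methylene carbon that holds H7, a second hydrogen and a cyclobutyl group, attached through one carbon of the four-membered ring. The product `Cl/[CH:8]=[CH:7]/C1CCC1` is a chloroalkene. In it, C8 holds the chlorine atom, the former H7 and C7, while C7 holds one hydrogen and the cyclobutyl group. C7-C8 rises to a double bond, across which the chlorine atom and the cyclobutyl group stand trans as drawn.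

The comparison is of electronic energies in the gas phase; both levels are run on one set of geometries, from B3LYP-D3(BJ)/def2-SVP; a reaction energy is the difference between the reactant and the product, each at its lowest located minimum. At B3LYP-D3(BJ)/def2-SVP this step's reaction energy is -61.0 kcal/mol; at B3LYP-D3(BJ)/def2-TZVP it is -60.5 kcal/mol, a shift of +0.5 kcal/mol. Among the 117 steps counted for this class, the median shift is +1.5 kcal/mol and eight of ten fall between +0.7 kcal/mol and +2.2 kcal/mol; this step is among those counted and lies under that span. With a further step of this class in hand, the estimate of the reaction energy at B3LYP-D3(BJ)/def2-TZVP is the value at B3LYP-D3(BJ)/def2-SVP plus 1.5 kcal/mol, give or take 0.8 kcal/mol, as far as that span reaches from the median; what the margin covers is the shift's spread among the counted steps, not the error of either level. This step by the rule: -61.0 kcal/mol plus 1.5 kcal/mol comes to -59.5 kcal/mol; the calculation at B3LYP-D3(BJ)/def2-TZVP has -60.5 kcal/mol; the two values lie 1.0 kcal/mol apart, outside the margin.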